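What can be read off the drawing alone? The reactant is `COC(OC)[C:9]([S:1][CH2:8][CH:2]=[CH2:5])=[CH2:3]`. Sulfur S1 stands between two carbon fragments. On one side it is bonded to C9, which carries a double bond to the methylene end C3 and also a carbon bearing two methoxy groups. On the other side it is bonded to the methylene C8, which is joined to C2, and C2 holds a double bond to the terminal methylene C5. The product is `COC(OC)[C:9](=[S:1])[CH2:3][CH2:5][CH:2]=[CH2:8]`. There the two methoxy groups still sit on the carbon next to C9, so that group is a neighbour of the reacting atoms and takes no part in the bond changes as drawn.

Which bonds have to change? C3-C5 forms. S1-C8 breaks. C9-S1 rises to a double bond, and so does C8-C2. C3-C9 drops to a single bond, and C2-C5 does likewise. The atoms S1, C9, C3, C5, C2 and C8 are the ones involved, and at the transition state the reacting atoms form a ring of six atoms in a chair shape.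

The drawing leaves several things open. How high is the climb? Where on the path does the transition state lie? Does the path pause anywhere between the two ends? How do the forming and the breaking bond stand relative to each other along the way?

Before any of this can be weighed, the conventions have to be fixed. For the energies, the level is B3LYP-D3(BJ)/def2-SVP in the gas phase and the energies are given in electronic energy, unless something else is named; a barrier is counted from the minimum at the reactant end of the path. For the state of the bonds, the bond orders are of Wiberg's kind, in the IAO basis.

On the matter of a pause, the path runs in one stage.

Now to walk along it from the reactant end. The things to watch are the gap between the two methylene ends C3 and C5, and the link between sulfur and C8. On the way up, at 27% of the stretch of the path in which the bonds change the electronic energy at B3LYP-D3(BJ)/def2-SVP in the gas phase is 13.6 kcal/mol above the minimum at the reactant end of the path, with C3-C5 at 2.44 Å (bond order 0.14), S1-C8 at 2.08 Å (0.77).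

The next thing to know is where the top is. In the calculation, the transition state comes at 49% of the stretch of the path in which the bonds change. As a description of that place, judged by how far the bond changes have come, the transition state is central. What does the top cost? The path has a barrier of 19.7 kcal/mol in electronic energy above the minimum at the reactant end of the path at B3LYP-D3(BJ)/def2-SVP in the gas phase. A sceptic asks whether that figure depends on the method, and the same geometries give a barrier of 25.6 kcal/mol in electronic energy above the minimum at the reactant end of the path at ωB97M-V/def2-TZVP//B3LYP-D3(BJ)/def2-SVP in the gas phase.

How do the two bonds stand against each other? Each has a midpoint of its own. For the new bond, C3-C5 reaches half of its change at 53% of the stretch of the path in which the bonds change. For the bond to sulfur, S1-C8 reaches half of its change at 47% of that stretch.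

What remains is the product end. The same two distances are the ones to look at there, along with what is left of the energy: at 97% of the stretch of the path in which the bonds change the electronic energy at B3LYP-D3(BJ)/def2-SVP in the gas phase is 2.2 kcal/mol above the minimum at the reactant end of the path, with C3-C5 at 1.59 Å (bond order 0.92), S1-C8 at 2.90 Å (0.06).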